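`CC(=O)[CH:1]=[N+:7]=[N-:4].CC[C:3]#[C:5]C`

Both reactions start from the same alkyne, `C[C:5]#[C:3]CC`, in which C3 bears the ethyl group and C5 the methyl group. Both also build a ring of five atoms from the same reacting atoms: C1, N7 and N4 of a diazo unit add across the triple bond between C3 and C5. With the acetyl group on C1, the step is drawn as `CC(=O)[CH:1]=[N+:7]=[N-:4].CC[C:3]#[C:5]C>>CC[C:3]1=[C:5](C)[C@H:1](C(C)=O)[N:7]=[N:4]1`. Two bonds form, C1-C5 and N4-C3. C1-N7 drops to a single bond, and C5-C3 stands as a double bond in the product.

The one change is the group on C1, where the acetyl compound `CC(=O)[CH:1]=[N+:7]=[N-:4]` is replaced by the methoxycarbonyl compound `COC(=O)[CH:1]=[N+:7]=[N-:4]`. In each, C1 carries one hydrogen and a carbonyl carbon. That carbonyl carbon bears a methyl group in the acetyl member and a methoxy group in the methoxycarbonyl member. C1 gains a bond in the step, and the varied group stands directly on this reacting atom.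

How high is the barrier with each group? Does the new bond at the varied atom respond to the change, and what of the new bond at the other end of the ring? Where does each step end?

Here the level is ωB97M-V/def2-TZVP//B3LYP-D3(BJ)/def2-SVP in the gas phase, energies are told in electronic energy and a barrier is measured from the separated molecules, save where something else is named. In the calculation, going from the methoxycarbonyl member to the acetyl member lowers the barrier in electronic energy above the separated molecules at ωB97M-V/def2-TZVP//B3LYP-D3(BJ)/def2-SVP in the gas phase by 1.2 kcal/mol, from 21.4 kcal/mol to 20.2 kcal/mol.

Attention then turns to the transition state of each member. In each, the reacting atoms form a ring of five atoms, and the carbonyl group on C1 is s-trans, with its oxygen on the side of its bond to C1 away from the double bond C1-N7. By bond order is meant the Wiberg bond order in the IAO basis, at B3LYP-D3(BJ)/def2-SVP. C1-C5 is the bond to ask about at the varied atom, and N4-C3 is its partner across the ring. How far has each come? At the transition state of the methoxycarbonyl member, C1-C5 and N4-C3 are about equally far along, and C1-C5 and N4-C3 are about equally far along at the transition state of the acetyl member. Set side by side, the two members are about the same in the C1-C5 distance, the N4-C3 distance, the share of its change in bond order that C1-C5 has made and the share of its change in bond order that N4-C3 has made, all at the transition state. As for the position along the path, the transition state is early in both members.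

The path ends in the ring product of each member, and the reaction energy in electronic energy between the separate, relaxed molecules of the two sides at ωB97M-V/def2-TZVP//B3LYP-D3(BJ)/def2-SVP in the gas phase for the methoxycarbonyl member, -48.5 kcal/mol, and that for the acetyl member, -48.9 kcal/mol, are about the same. Finally, the barrier in electronic energy above the separated molecules at B3LYP-D3(BJ)/def2-SVP in the gas phase for the methoxycarbonyl member, 17.0 kcal/mol, and that for the acetyl member, 16.1 kcal/mol, are about the same.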